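`C=C/[CH:8]=[N+:6](/C)[O-:7].FC[C:4]#[CH:3]>>C=C[C@H:8]1[N:6](C)[O:7][C:4](CF)=[CH:3]1`

`CC/[CH:8]=[N+:6](/C)[O-:7].FC[C:4]#[CH:3]>>CC[C@@H:8]1[N:6](C)[O:7][C:4](CF)=[CH:3]1`

Each of the two reactions drawn here, read from left to right, is a 1,3-dipolar cycloaddition of a nitrone to an alkyne.

Common to the vinyl member and the ethyl member is the alkyne partner, a terminal alkyne in which C3 carries hydrogen and C4 carries a fluoromethyl group. Also common is the core of the nitrone: C8 is doubly bonded to N6, N6 bears a methyl group and O7, and the formal charges are positive on N6 and negative on O7. In both members two new bonds form, C8-C3 and O7-C4, and no bond breaks. C8-N6 drops to a single bond, and C3-C4 drops to a double bond. The one group that is changed sits on C8, an atom that gains a bond, so it stands directly on a reacting atom. The vinyl member has a vinyl group there, its carbon-carbon double bond attached to C8; the ethyl member has an ethyl group, saturated throughout. Each product is a neutral five-membered ring of O7, N6, C8, C3 and C4, and it keeps the methyl group on N6, the fluoromethyl group on C4 and the member's own group on C8.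

The zero of both barriers is the separated molecules; the numbers compared are electronic energies at B3LYP-D3(BJ)/def2-SVP; a gap is called only where it is larger than 1.0 kcal/mol; the energies in both media rest on the geometries optimised in the gas phase. In the gas phase the barrier is 8.0 kcal/mol for the vinyl member and 5.6 kcal/mol for the ethyl member: the ethyl member has the lower barrier, by 2.4 kcal/mol. The vinyl member's barrier stands at 12.1 kcal/mol and the ethyl member's at 9.5 kcal/mol in a conductor-like polarizable continuum model of acetonitrile; between the two lies a gap of 2.6 kcal/mol, the ethyl member being the lower. Going from the gas phase to the conductor-like model of acetonitrile, the barrier of the vinyl member moves by +4.1 kcal/mol, that of the ethyl member by +3.9 kcal/mol; the gap between the two, counted as the ethyl member's barrier less the vinyl member's, changes from -2.4 kcal/mol to -2.6 kcal/mol, by 0.2 kcal/mol. Over 266 counted pairs, made of 274 reactions of this class, 4.0 kcal/mol is the median size of a barrier's move and 0.4 kcal/mol that of a gap's; eight of ten gaps move by 0.8 kcal/mol or less; 183 of the pairs have a gap that is called in the gas phase: in the conductor-like model of acetonitrile the order is kept in 162 of these, turned round in 1 and too close to call in 20; this pair is among those counted. Where a further pair of the class comes in, carry the gap over from the gas phase to the conductor-like model of acetonitrile unchanged and allow 0.8 kcal/mol, which covers eight cases of ten; a barrier by itself moves by 4.0 kcal/mol in the median, at least twice as far as a gap (0.4 kcal/mol); these numbers leave aside how near the continuum model comes to the truth. For this pair the gap's move is 0.2 kcal/mol: within the 0.8 kcal/mol that covers eight cases of ten; the pair's order holds: the ethyl member has the lower barrier in the gas phase and in the conductor-like model of acetonitrile.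

How often such an estimate holds was counted on some computed cases of the class; for further cases it may hold less often.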